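The bonds to make and break, named by their atom labels, come straight from the reaction as drawn: `Br[C:3]([CH:5]=[CH2:6])=[CH2:9].FC(F)(F)[CH:1]=[O:8]>>FC(F)(F)[C@@H:1]1[CH2:6][CH:5]=[C:3](Br)[CH2:9][O:8]1`. As drawn, from left to right, this step is a hetero-Diels-Alder reaction of a diene with a heterodienophile.

The diene is `[CH2:6]=[CH:5][C:3](=[CH2:9])Br`, a chain of four carbons running C9, C3, C5, C6, with one double bond between C9 and C3 and another between C5 and C6. Bromine sits on C3, one of the two inner carbons, and C5, the other inner carbon, carries a hydrogen. C9 and C6 are the two methylene ends. The heterodienophile is `[O:8]=[CH:1]C(F)(F)F`, trifluoroacetaldehyde: C1 carries the trifluoromethyl group and one hydrogen, and it is double-bonded to O8.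

Two new bonds form, one at each end of the diene. C6-C1 forms, carbon to carbon. C9-O8 forms, carbon to oxygen. C9, the end that takes the oxygen, is joined directly to the bromine-bearing C3, while C6, the end that takes C1, is joined to C5. No bond breaks outright; the other four bonds change order. C3-C9 drops to a single bond. C6-C5 drops to a single bond. C5-C3 rises to a double bond. C1-O8 drops to a single bond. At the saddle point the reacting atoms form a ring of six atoms, and the transition state is exo.

The product, `FC(F)(F)[C@@H:1]1[CH2:6][CH:5]=[C:3](Br)[CH2:9][O:8]1`, has a new ring of six atoms, five carbons and one oxygen. C3 keeps its bromine and now bears the ring's double bond, and C1 is now a stereocentre bearing the trifluoromethyl group, one hydrogen, C6 and O8.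

The geometries come from B3LYP-D3(BJ)/def2-SVP; the barriers, electronic energies in the gas phase, count from the separated molecules. At M06-2X/def2-TZVP this step's barrier is 19.5 kcal/mol, at ωB97M-V/def2-TZVP 19.8 kcal/mol: a move by +0.3 kcal/mol. Eight of ten of the 638 steps of its class computed alike show a move between -1.2 kcal/mol and +0.8 kcal/mol, with a median of -0.2 kcal/mol: this step lies inside that span. Between M06-2X/def2-TZVP and ωB97M-V/def2-TZVP the class's median move is small, -0.2 kcal/mol: on a next step of this class computed alike it is the allowance that counts: 1.0 kcal/mol around the barrier at M06-2X/def2-TZVP with the median added, as in eight of ten or more of these steps. Held against this step: the sum, 19.3 kcal/mol, lies 0.5 kcal/mol from the barrier at ωB97M-V/def2-TZVP, 19.8 kcal/mol: inside the allowance.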